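`C1CC1/[CH:1]=[CH:8]/[CH:4]=[CH2:6].O=C[C:2](F)=[CH2:7]`

The ring to keep in view is the one the reacting atoms make at the saddle point: six atoms, in the order C1, C8, C4, C6, C2, C7, taken from this reaction: `C1CC1/[CH:1]=[CH:8]/[CH:4]=[CH2:6].O=C[C:2](F)=[CH2:7]>>O=C[C@:2]1(F)[CH2:6][CH:4]=[CH:8][C@@H:1](C2CC2)[CH2:7]1`. As drawn, from left to right, this step is a Diels-Alder reaction.

Reading the drawing: the four-carbon chain has double bonds at C1-C8 and C4-C6, with the cyclopropyl ring on C1. The other molecule has its double bond at C2-C7, and C2 carries the fluorine and the formyl group. C6-C2 and C1-C7 are the two new bonds, and they close a six-membered ring in the product. C4-C8 rises to a double bond, while C6-C4, C8-C1 and C2-C7 each drop to a single bond.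

The saddle point and the minima on both sides were optimised at B3LYP-D3(BJ)/def2-SVP, and every other level in these notes is a single point on those geometries. The saddle point is exo, with formyl as the reference group, and s-cis. What barrier and reaction energy does the geometry's own level give? How far do they differ at the other levels?

For these notes, energies are given in electronic energy at B3LYP-D3(BJ)/def2-SVP in the gas phase and a barrier is counted from the separated molecules, unless something else is named. The starting point is a barrier of 11.1 kcal/mol at B3LYP-D3(BJ)/def2-SVP in the gas phase, in electronic energy, above the separated molecules. Next to it stands a -44.0 kcal/mol reaction energy at B3LYP-D3(BJ)/def2-SVP in the gas phase, in electronic energy, between the separate, relaxed molecules of the two sides.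

Basis set first, with the functional unchanged. This single point has a barrier of 14.4 kcal/mol at B3LYP-D3(BJ)/def2-TZVP//B3LYP-D3(BJ)/def2-SVP in the gas phase, in electronic energy, above the separated molecules. Alongside comes a -36.5 kcal/mol reaction energy at B3LYP-D3(BJ)/def2-TZVP//B3LYP-D3(BJ)/def2-SVP in the gas phase, in electronic energy, between the separate, relaxed molecules of the two sides. Against the starting point, from B3LYP-D3(BJ)/def2-SVP to B3LYP-D3(BJ)/def2-TZVP//B3LYP-D3(BJ)/def2-SVP the barrier, counted from the separated molecules, rises by 3.3 kcal/mol; both barriers are in electronic energy in the gas phase.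

Now a second functional, on the original basis set. Here the step has a barrier of 15.1 kcal/mol at ωB97X-D/def2-SVP//B3LYP-D3(BJ)/def2-SVP in the gas phase, in electronic energy, above the separated molecules. The two sides are separated by a -52.1 kcal/mol reaction energy at ωB97X-D/def2-SVP//B3LYP-D3(BJ)/def2-SVP in the gas phase, in electronic energy, between the separate, relaxed molecules of the two sides. For this pair, from B3LYP-D3(BJ)/def2-SVP to ωB97X-D/def2-SVP//B3LYP-D3(BJ)/def2-SVP the barrier, counted from the separated molecules, rises by 4.0 kcal/mol; both barriers are in electronic energy in the gas phase.

Last comes a third functional, on the second basis set. This single point has a barrier of 17.3 kcal/mol at ωB97M-V/def2-TZVP//B3LYP-D3(BJ)/def2-SVP in the gas phase, in electronic energy, above the separated molecules. With it goes a -46.9 kcal/mol reaction energy at ωB97M-V/def2-TZVP//B3LYP-D3(BJ)/def2-SVP in the gas phase, in electronic energy, between the separate, relaxed molecules of the two sides. For the final pair, from B3LYP-D3(BJ)/def2-SVP to ωB97M-V/def2-TZVP//B3LYP-D3(BJ)/def2-SVP the barrier, counted from the separated molecules, rises by 6.2 kcal/mol; both barriers are in electronic energy in the gas phase.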